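The forecaster could see two drawn molecules, the ring they close to, and the list of bonds that change; it could see no energy, no distance and no charge from any calculation. The reaction is `N[C:8](O)=[O:1].C[C:9](C)=[NH:7]>>C[C:9]1(C)[O:1][C:8](N)(O)[NH:7]1`. For the naming that follows, partner A is `N[C:8](=[O:1])O`, which bears O1 and C8, and partner B is `C[C:9](C)=[NH:7]`, which bears N7 and C9. Read off the drawings, N7-C8 forms and C9-O1 forms, so that a ring of four atoms closes, made of O1, C8, N7 and C9. C8-O1 drops to a single bond, and C9-N7 drops to a single bond. C8 keeps its amino group and its hydroxy group in the product, and C9 keeps its two methyl groups.

From these structures the forecaster reasoned toward the geometry of the saddle point by asking which atoms would seek each other most readily. The forecaster judged N7, with its lone pair, to be the best nucleophile present. The forecaster judged C8 to be the best electrophile, although it thought that the amino and hydroxy groups would blunt that character. The new nitrogen-carbon contact was therefore expected to be the tighter of the two at the transition state. The forecaster held that the carbonyl oxygen would be only a weak nucleophile, and it thought that the two methyl groups would make the imine carbon a poorer electrophile. The new carbon-oxygen contact should on this reasoning remain the longer one. For the barrier, the forecaster argued that a four-membered ring built from two rather stable unsaturated units should be costly to reach, and that the gas phase would offer nothing to steady a developing separation of charge. The forecaster reasoned that the reaction would be roughly thermoneutral to endothermic, so the transition state was expected to lie in the middle of the path.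

The geometry comes before the energies. The calculation locates a saddle point with N7-C8 at 1.94 Å and C9-O1 at 1.82 Å at the transition state, and with a single imaginary frequency of 863i cm-1. The guess that the nitrogen-carbon contact would be the tighter of the two does not hold: it is the longer one. The ring that results has an N7-C8 distance of 1.47 Å at the product end of the path and a C9-O1 distance of 1.45 Å. To follow the bonding itself a convention is needed: the bond orders are of Wiberg's kind, in the IAO basis and the charges are IAO charges, at B3LYP-D3(BJ)/def2-SVP. On that footing, the bond order of N7-C8 at the transition state, 0.40, and that of C9-O1, 0.42, are about the same. As for progress, the two forming bonds have made 44% of their change in bond order on average at the transition state. The calculation also gives a synchronicity of 0.96 at the transition state, and along the path the bonds change in one stage.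

The height of the saddle point is the next question, and it too needs a convention: what follows is electronic energy at M06-2X/def2-TZVP on geometries from B3LYP-D3(BJ)/def2-SVP in the gas phase wherever nothing else is named, with each barrier counted from the separated molecules. The calculation gives a 50.9 kcal/mol barrier in electronic energy above the separated molecules at M06-2X/def2-TZVP//B3LYP-D3(BJ)/def2-SVP in the gas phase. A decomposition is available at the level of the geometries, where the 23.3 kcal/mol of electronic energy to distort partner A, the 12.9 kcal/mol of electronic energy to distort partner B and the electronic interaction energy of 11.8 kcal/mol between them add up to the barrier of 48.0 kcal/mol in electronic energy above the separated molecules at B3LYP-D3(BJ)/def2-SVP in the gas phase.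

The guesses can now be taken one at a time. On the nitrogen-carbon contact, the blind forecast of 1.70 Å for N7-C8 at the transition state came out 0.24 Å too short. On the carbon-oxygen contact, the forecast of 1.95 Å for C9-O1 came out 0.13 Å too long, which counts as a hit. On the place of the saddle point along the path, the blind forecast that the transition state would be central holds: the transition state is central. On the height, the blind forecast of 38.0 kcal/mol for the barrier in electronic energy above the separated molecules at M06-2X/def2-TZVP//B3LYP-D3(BJ)/def2-SVP in the gas phase came out 12.9 kcal/mol too low.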